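Question: what barrier does the cleavage of `CC(C)(C)[C@@H:1]1[CH2:6][O:5][C:7]1=O` into `CC(C)(C)C=C=O` and `C=O` have, and what does its transition state look like?

Answer: The forecaster could see the structures, the bonds that change, the level and the medium; it could see no number of the calculation. The ring holds four atoms, C1, C6, O5 and C7, with the tert-butyl group on C1 and the carbonyl group at C7. C1-C6 and O5-C7 break, C1-C7 rises to a double bond, and C6-O5 rises to a double bond, which leaves a ketene and formaldehyde.

The forecaster reasoned that the step would be the reverse of the addition of a ketene to a carbonyl group. It reasoned that such additions run strongly downhill, so the reverse direction should be strongly uphill. The transition state should therefore lie toward the products, and the forecaster expected a late one. The forecaster judged that the cost of trading two single bonds of the ring for a ketene and an aldehyde would outweigh the gain from opening the ring. It expected this cost to fix the barrier. The forecaster pictured O5-C7 stretching first on the way to the ketene. It reasoned that C1-C6 would lag until the ring had opened considerably. It concluded that the saddle point should then show O5-C7 only moderately stretched and C1-C6 much longer, but this inference runs backwards, since the bond that leads would be the more stretched one.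

Energies need a convention: the level is PBE0-D3(BJ)/def2-SVP//B3LYP-D3(BJ)/def2-SVP in the gas phase and the energies are given in electronic energy, unless something else is named; a barrier is counted from the minimum at the reactant end of the path. For the whole step the calculation gives a reaction energy in electronic energy between the minima at the two ends of the path at PBE0-D3(BJ)/def2-SVP//B3LYP-D3(BJ)/def2-SVP in the gas phase that comes to 41.5 kcal/mol. Now the climb itself. On the geometries optimised at B3LYP-D3(BJ)/def2-SVP, the saddle point's and those of the minima on both sides, the barrier in electronic energy above the minimum at the reactant end of the path in the gas phase comes to 57.4 kcal/mol at B3LYP-D3(BJ)/def2-SVP, 56.6 kcal/mol at B3LYP/6-31G(d), 56.8 kcal/mol at B3LYP-D3(BJ)/6-31G(d), 60.3 kcal/mol at PBE0-D3(BJ)/def2-TZVP and 63.9 kcal/mol at PBE0-D3(BJ)/def2-SVP. The blind forecast of 56.0 kcal/mol for the barrier in electronic energy above the minimum at the reactant end of the path at PBE0-D3(BJ)/def2-SVP//B3LYP-D3(BJ)/def2-SVP in the gas phase was 7.9 kcal/mol too low.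

The geometry comes next, beginning with the carbon-carbon bond of the ring. The optimised structures have C1-C6 measuring 1.54 Å at the reactant end of the path and C1-C6 measuring 2.25 Å at the transition state. The forecast of 2.25 Å for C1-C6 was exactly right, which counts as a hit.

The carbon-oxygen bond of the ring is the second length to read. Here the computed geometries show O5-C7 measuring 1.37 Å at the reactant end of the path and O5-C7 measuring 1.88 Å at the transition state. The forecast of 1.95 Å for O5-C7 was 0.07 Å too long, which counts as a hit.

The electronic description needs one more convention: the charges are IAO charges and the bond orders are of Wiberg's kind, in the IAO basis, at B3LYP-D3(BJ)/def2-SVP. The ring carbon that carries the tert-butyl group gives C1 with a charge of -0.18 e at the reactant end of the path and C1 with a charge of -0.29 e at the transition state. The methylene carbon gives C6 with a charge of -0.04 e at the reactant end of the path and C6 with a charge of 0.10 e at the transition state. The ring oxygen gives O5 with a charge of -0.36 e at the reactant end of the path and O5 with a charge of -0.42 e at the transition state. The carbonyl carbon gives C7 with a charge of 0.52 e at the reactant end of the path and C7 with a charge of 0.46 e at the transition state.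

Bond orders then describe the saddle point itself. For the two ring bonds that break, the bond order of C1-C6 at the transition state, 0.35, and that of O5-C7, 0.37, are about the same. The two bonds that end up double carry a C1-C7 bond order of 1.38 at the transition state and a C6-O5 bond order of 1.46. C1-C6 stands at 65% of its change in bond order, and O5-C7 stands at 66% of its change in bond order. In the calculation, the two breaking bonds have made 65% of their change in bond order on average. At the transition state, O5-C7 and C1-C6 are about equally far along, and the structure has a synchronicity of 0.99 at the transition state. The forecaster's guess that C1-C6 would lag well behind O5-C7 does not hold. Along the path the bonds change in one stage.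

Where on the path does this place the saddle point? The blind forecast that the transition state would be late holds: this is a late transition state.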